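In `Clc1ccc([C:4]#[N+:9][S-:7])cc1.CC(=O)O[CH:8]=[CH2:6]>>CC(=O)O[C@@H:8]1[S:7][N:9]=[C:4](c2ccc(Cl)cc2)[CH2:6]1`, a para-chlorophenyl ring sits on C4 and an acetoxy group sits on C8, joined through its ester oxygen, while C6 carries only hydrogens. The step drawn here, read from left to right, is a 1,3-dipolar cycloaddition of a nitrile sulfide to an alkene.

The nitrile sulfide, `Clc1ccc([C:4]#[N+:9][S-:7])cc1`, hangs a chain of three atoms on the aryl ring: carbon C4, nitrogen N9 and sulfur S7. C4 is triple-bonded to N9, which carries a formal plus charge. S7, the end of the chain, is bonded to N9 and carries a formal minus charge.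

The alkene, `CC(=O)O[CH:8]=[CH2:6]`, is vinyl acetate. Its carbon-carbon double bond joins C8 and C6. C8 bears one hydrogen and the acetoxy oxygen, and C6 is a methylene end with two hydrogens.

Two bonds form in this step. C4 links to the methylene end in the new bond C4-C6, and S7 links to the carbon with the acetoxy group in the new bond S7-C8. Two further bonds change order and neither breaks: C6-C8 drops to a single bond, and C4-N9, triple in the nitrile sulfide, is a double bond in the product.

The product, `CC(=O)O[C@@H:8]1[S:7][N:9]=[C:4](c2ccc(Cl)cc2)[CH2:6]1`, holds a new five-membered ring of three carbons, one nitrogen and one sulfur, and it has no formal charges. C8 now bears the acetoxy group, a hydrogen, S7 and C6, and it is a stereocentre, drawn in one configuration. C4 bears the aryl ring, C6 is a ring methylene, and S7 is bonded to both N9 and C8.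

B3LYP-D3(BJ)/def2-SVP, gas phase, for energies, geometries and harmonic frequencies alike; in this class two molecules meet at the saddle point, and both barriers count from the separated molecules. Vibrations keep half a quantum each even at absolute zero: the zero-point energy; its change on the way to the saddle point goes into the barrier. In electronic energy 3.5 kcal/mol, with zero-point energy 4.3 kcal/mol: this reaction's correction comes to +0.8 kcal/mol. 491 reactions of the class are counted: their median correction is +1.0 kcal/mol, and four of five run from +0.7 kcal/mol to +1.3 kcal/mol. A margin of 0.3 kcal/mol around the electronic barrier plus 1.0 kcal/mol took in at least four in five of these reactions: keep it for a further reaction. Here: 3.5 kcal/mol plus 1.0 kcal/mol makes 4.5 kcal/mol, against 4.3 kcal/mol computed: 0.2 kcal/mol apart, inside the margin.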